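Faced with `CC[N+:3](=[CH2:2])[O-:4].CO/[CH:1]=[CH:6]/C#N>>CC[N:3]1[CH2:2][C@@H:1](OC)[C@H:6](C#N)[O:4]1`, the forecaster thought of a push and a pull across the alkene.

The step drawn here, read from left to right, is a 1,3-dipolar cycloaddition of a nitrone to an alkene.

Partner A is `[CH2:2]=[N+:3]([O-:4])CC`, which bears C2, N3 and O4, and partner B is `CO/[CH:1]=[CH:6]/C#N`, which bears C1 and C6.

Reading the drawing, C2 is the methylene end of partner A, N3 carries the ethyl group, and O4 is the other end of the dipole. In partner B, C1 carries the methoxy group and C6 carries the cyano group. Two bonds form, C2-C1 and O4-C6, and the product is a ring of five atoms. C2-N3 drops to a single bond, and so does C1-C6.

The forecaster reasoned that the cyano group would pull density toward C6 and, mistakenly, that this would leave C1 the richer end, when in fact the cyano and methoxy groups make C1 the poorer end and C6 the richer. It thought O4 would be the nucleophilic end of the dipole. The forecaster argued that the carbon end should pair with the softer alkene carbon, so C2-C1 should be the more developed bond, while O4-C6 should be the one that closes later. The forecaster judged that a trans alkene with one donor and one acceptor would be only modestly activated, and it reasoned from typical barriers for additions of this kind to a figure for this one. The forecaster concluded that the transition state would be early, since the bonds should be long and the step strongly exothermic.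

Now to the calculation, beginning with the geometry, the part a synthetic chemist can picture most easily. The calculation locates a transition state with a single imaginary frequency of 515i cm-1, and the path runs in one stage. The product gives the scale for the two new bonds, with C2-C1 measuring 1.54 Å at the product end of the path and O4-C6 measuring 1.41 Å.

The transition state has C2-C1 measuring 1.98 Å at the transition state, and the forecast of 2.20 Å for C2-C1 turned out 0.22 Å too long. For the oxygen end, the optimised structure has O4-C6 measuring 2.17 Å, and the forecast of 2.40 Å for O4-C6 turned out 0.23 Å too long.

What does it cost to bring the two molecules to that geometry? Unless something else is named, barriers are counted from the separated molecules and given in enthalpy, in the gas phase, at ωB97M-V/def2-TZVP//B3LYP-D3(BJ)/def2-SVP. The transition state computed for this step is the endo one. On the frontier orbitals, the gap from the HOMO of partner A to the LUMO of partner B at B3LYP-D3(BJ)/def2-SVP, 5.1 eV, is smaller than the gap from the HOMO of partner B to the LUMO of partner A at B3LYP-D3(BJ)/def2-SVP, 6.4 eV. Across the whole step, the calculation has a reaction energy of -22.9 kcal/mol at ωB97M-V/def2-TZVP//B3LYP-D3(BJ)/def2-SVP in the gas phase, in enthalpy, between the separate, relaxed molecules of the two sides.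

The climb can be split between the two partners and the contact between them. Split that way, the 20.3 kcal/mol of electronic energy to distort partner A, the 15.2 kcal/mol of electronic energy to distort partner B and the electronic interaction energy of -21.9 kcal/mol between them add up to the barrier of 13.6 kcal/mol in electronic energy above the separated molecules at B3LYP-D3(BJ)/def2-SVP in the gas phase. The number a chemist planning this step looks for comes next: the step has to pass a 19.6 kcal/mol barrier at ωB97M-V/def2-TZVP//B3LYP-D3(BJ)/def2-SVP in the gas phase, in enthalpy, above the separated molecules. The blind forecast of 14.0 kcal/mol for the barrier in enthalpy above the separated molecules at ωB97M-V/def2-TZVP//B3LYP-D3(BJ)/def2-SVP in the gas phase turned out 5.6 kcal/mol too low.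

The last question is the look of the transition state, and here by bond order is meant the Wiberg bond order in the IAO basis, by charge the IAO charge, at B3LYP-D3(BJ)/def2-SVP. The two new bonds stand at a C2-C1 bond order of 0.52 at the transition state and an O4-C6 bond order of 0.32. The bonds of the old skeleton show a C2-N3 bond order of 1.28, a C1-C6 bond order of 1.31 and an N3-O4 bond order of 1.27.

The oxygen end can also be followed by its charge: the path starts with -0.53 e on O4 at the reactant end of the path, and the transition state carries -0.38 e on O4 at the transition state.

How far has each new bond come? C2-C1 has covered 53% of the way to its product bond order, and O4-C6 has covered 32% of the way to its product bond order. The motion across the barrier top tells a related story: C2-C1 makes up 82% of the stretching of the two forming bonds in the imaginary mode. The two forming bonds have made 43% of their change in bond order on average at the transition state. The blind forecast that the transition state would be early does not hold: the transition state is central.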